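Look at the reactant, `C[C:5]1(C)O[C:4]1(N)[O:8][C:6](N)=O`, and take stock of what sits on the reacting atoms. You see a three-membered ring made of C5, C4 and an oxygen. C5 carries two methyl groups. C4 carries an amino group and, through O8, a carbamoyl group whose carbonyl carbon is C6; C6 in turn bears its own amino group and its carbonyl oxygen. Now set the product beside it, `C[C:5](C)(O[C:4](N)=[O:8])[C:6](N)=O`. The ring is gone. The ring oxygen is kept and joins C5 to C4 as an open chain, and C6 now sits directly on C5.

Which bonds have to change between these two drawings? The ring bond C5-C4 breaks. The bond C6-O8 breaks as well. The bond C5-C6 forms. And C4-O8, drawn single in the reactant, rises to a double bond in the product. Count the atoms involved: C5, C4, O8 and C6, so the reacting atoms close a ring of four at the saddle point.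

What would you say about that saddle point from the drawings alone? A forecaster who saw only the structures reasoned that C4 would be well supported by the lone pairs of its amino group and its two oxygens as the ring bond stretches. It reasoned that this should let the ring bond give way ahead of the new carbon-carbon bond. The forecaster thought that C5, with its two methyl groups, could tolerate being only weakly bound at the saddle point. From this it expected a long breaking C5-C4 bond with a good share of its bond order gone, and it expected a C5-C6 bond only partly made. On the energy, the forecaster argued that a carbon-carbon bond must be broken and a carbamate reorganised, so it expected a high barrier.

Now to the geometry. How long are the three forming and breaking bonds? The calculation gives lengths of 1.97 Å for C5-C4 and 1.52 Å for C6-O8 and 2.25 Å for C5-C6 at the transition state. On the ring bond: the forecast of 2.20 Å for C5-C4 came out 0.23 Å too long. On the new carbon-carbon bond: the forecast of 2.10 Å for C5-C6 came out 0.15 Å too short, which counts as a hit.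

Lengths of different kinds of bond are awkward to set against each other, and bond orders help here. A word on definitions: charges are IAO charges and bond orders are Wiberg bond orders in the IAO basis, at B3LYP-D3(BJ)/def2-SVP on the data set's geometries. On how far each has come: C5-C4 has made 72% of its change in bond order at the transition state, and C5-C6 has made 30% of its change in bond order. What about the carbon-oxygen bond that lets C6 go? The calculation finds that C6-O8 has made 32% of its change in bond order, and at the transition state, C6-O8 and C5-C6 are about equally far along. On the ring bond against the new bond: the blind forecast that C5-C4 would be further along than C5-C6 at the transition state holds: at the transition state, C5-C4 is further along than C5-C6. Where does that place the saddle point between the two sides? According to the calculation, on average the three forming and breaking bonds stand at 44% of their change in bond order at the transition state, and this is a central transition state.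

You may also ask what C5 looks like electrically while it is held by two weak bonds. The calculation shows C5 with a charge of 0.00 e at the transition state, next to C4 with a charge of 0.61 e.

Only now the energies, and a convention comes with them: energies are given in electronic energy at B3LYP-D3/TZVP in the gas phase, unless something else is named, and a barrier is counted from the reactant as the data set optimised it on its own. The saddle point and the energies, at B3LYP-D3/TZVP, come from the RGD1 data set, which assigned the saddle point to this reaction with a trained classifier and reports no path followed from it at a DFT level; ours, on the data set's geometries, are the bond orders and charges, at B3LYP-D3(BJ)/def2-SVP. The data set lists this step in the opposite direction: the side told here as the reactant is the one that it lists as the product, and the barrier told here is counted from the data set's own energies of the saddle point and of that side.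

How high is the climb? The calculation gives a 56.6 kcal/mol barrier in electronic energy at B3LYP-D3/TZVP in the gas phase (above the reactant as the data set optimised it on its own). On that barrier: the blind forecast of 38.0 kcal/mol for the barrier in electronic energy at B3LYP-D3/TZVP in the gas phase (above the reactant as the data set optimised it on its own) came out 18.6 kcal/mol too low. How do the two sides compare? The calculation gives a reaction energy of -34.5 kcal/mol in electronic energy at B3LYP-D3/TZVP in the gas phase (between the molecules of the two sides, each as the data set optimised it on its own). And the way back? For that direction the calculation gives a reverse barrier in electronic energy at B3LYP-D3/TZVP in the gas phase (above the product as the data set optimised it on its own) that comes to 91.1 kcal/mol.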